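What could the forecaster see? The two drawn structures, the list of bonds that change, and the question. It saw no energy, no length, no bond order. I start from the same place.

The reactant is `[H]/N=[C:9](\C)[O:3][C-:4]=[N+:7]=C`. C9 carries an imine nitrogen, a methyl group and O3. O3 is joined to C4. C4 is drawn with a formal negative charge, and N7 next to it with a formal positive one. The product is `[H]/N=[C:9](\C)[C:4]([N:7]=C)=[O:3]`. There C9 is bonded to C4, and O3 stands on C4 alone, drawn as a carbonyl oxygen. No formal charges are left in the drawing.

I commit to the bookkeeping. C9-C4 forms. C9-O3 breaks. C9 moves from oxygen to the neighbouring carbon. The three atoms C9, C4 and O3 are the reacting atoms, and they make a ring of three at the saddle point.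

Now the forecast. The forecaster reasoned that the carbon with the negative charge would attack C9 through that ring of three. It reasoned that the electrons of the breaking bond would stay on oxygen and then close onto C4 as a carbonyl group. The forecaster expected a strongly downhill step, since a charge-separated reactant would become a neutral product with a strong carbon-oxygen double bond. From that the forecaster concluded that the transition state should lie toward the reactant side. On the barrier it weighed two things. The attack should be fairly easy, the forecaster thought, since it judged the attacking carbon to be only partly stabilised and C9 to be activated by its imine nitrogen. Against that, the forecaster argued that the tight ring would cost something and that oxygen would have to start leaving a trigonal carbon. For the geometry, the forecaster expected the new bond to be still long at the saddle point. The breaking bond should be only a little stretched from its starting length, it reasoned.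

Then the calculation. I take geometry before energy. The saddle point is a genuine one, with a single imaginary frequency of 472i cm-1. I look at the forming bond. The optimised structure has C9-C4 measuring 1.65 Å at the transition state. Beside it stands C9-C4 measuring 1.53 Å at the product end of the path. On this distance, the blind forecast of 2.05 Å for C9-C4 at the transition state came out 0.40 Å too long.

Next the breaking bond. It starts with C9-O3 measuring 1.39 Å at the reactant end of the path. At the top of the path I find C9-O3 measuring 1.58 Å at the transition state. The forecast of 1.50 Å for C9-O3 came out 0.08 Å too short, which counts as a hit.

Which of the two moves in the imaginary mode? Here of the stretching of the two forming and breaking bonds in the imaginary mode, C9-O3 makes up 63%.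

How high is the climb? I need a convention: energies are given in electronic energy at ωB97M-V/def2-TZVP//B3LYP-D3(BJ)/def2-SVP in the gas phase, unless something else is named, and a barrier is counted from the minimum at the reactant end of the path. The geometry level by itself yields a 32.2 kcal/mol barrier in electronic energy above the minimum at the reactant end of the path at B3LYP-D3(BJ)/def2-SVP in the gas phase. A second functional on the same structures returns a 33.3 kcal/mol barrier in electronic energy above the minimum at the reactant end of the path at M06-2X/def2-TZVP//B3LYP-D3(BJ)/def2-SVP in the gas phase. The reference value is a 32.9 kcal/mol barrier in electronic energy above the minimum at the reactant end of the path at ωB97M-V/def2-TZVP//B3LYP-D3(BJ)/def2-SVP in the gas phase. Set against that number, the blind forecast of 20.0 kcal/mol for the barrier in electronic energy above the minimum at the reactant end of the path at ωB97M-V/def2-TZVP//B3LYP-D3(BJ)/def2-SVP in the gas phase came out 12.9 kcal/mol too low.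

What lies at the other end? The calculation finds a reaction energy in electronic energy between the minima at the two ends of the path at ωB97M-V/def2-TZVP//B3LYP-D3(BJ)/def2-SVP in the gas phase that comes to -41.3 kcal/mol.

How far have the bonds come at the top? One more convention: by bond order is meant the Wiberg bond order in the IAO basis, by charge the IAO charge, at B3LYP-D3(BJ)/def2-SVP. The saddle point shows a bond order of 0.59 for C9-C4 at the transition state and a bond order of 0.61 for C9-O3. The two flanking bonds take part as well, with a bond order of 1.27 for C4-O3 and a bond order of 1.58 for C4-N7. In terms of progress, C9-C4 has covered 64% of the way to its product bond order. For its partner, C9-O3 has covered 39% of the way to its product bond order. Then the mean: on average the two forming and breaking bonds stand at 52% of their change in bond order. Regarding where the saddle point lies on the path, the blind forecast that the transition state would be early does not hold: this is a central transition state.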